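The groups on the reacting atoms can be read straight off the reaction as drawn, `[CH3:2][OH:8].Fc1cc(F)cc([N:6]=[CH2:1])c1>>[CH2:2]=[O:8].Fc1cc(F)cc([NH:6][CH3:1])c1`. One partner, `[CH3:2][OH:8]`, is an alcohol of one carbon: C2 carries three hydrogens, H2 among them, and is bonded to O8, which carries H8. The other partner, `[CH2:1]=[N:6]c1cc(F)cc(F)c1`, is an imine: C1 is a methylene end with a double bond to N6. N6 carries no hydrogen and is bonded to one carbon of a six-membered carbon ring. Two fluorine atoms stand on that ring, each meta to the carbon that bears N6. The two ring carbons beside that carbon carry hydrogen, so neither fluorine atom stands next to N6 or to the ring carbon bonded to it.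

Across the arrow the products are `[CH2:2]=[O:8]` and `[CH3:1][NH:6]c1cc(F)cc(F)c1`. The ring and its two fluorine atoms stand unchanged on both sides. All the change lies at four heavy atoms and two hydrogens. H2-C2 breaks and H2-C1 forms, so H2 passes from carbon to carbon. O8-H8 breaks and H8-N6 forms, so H8 passes from oxygen to nitrogen. C2-O8 rises to a double bond and becomes the carbonyl group of `[CH2:2]=[O:8]`. C1-N6 drops to a single bond, and N6 ends up as a secondary amine nitrogen bearing the former H8, the ring and a methyl group. All six of these changes belong to the same step, with both partners in one complex at its start. What does it take to reach the saddle point between that complex and the products?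

Energies are electronic, at B3LYP-D3(BJ)/def2-SVP; the barrier is counted from the complex of the two partners; each number in a solvent rests on single points at the gas-phase geometries and is set against the gas phase; 0.5 kcal/mol or less counts as about the same. In the calculation this step has a barrier of 28.8 kcal/mol in the gas phase. For acetonitrile, the conductor-like model lowers the barrier by 0.2 kcal/mol; SMD lowers it by 0.7 kcal/mol: the first counts as about the same as in the gas phase. For toluene, the conductor-like model lowers the barrier by 0.1 kcal/mol; SMD lowers it by 0.2 kcal/mol: both count as about the same as in the gas phase. Between the two solvents in the conductor-like model the barrier differs by 0.1 kcal/mol, which counts as about the same. By charge is meant the IAO charge. The named atoms are, as drawn, C1 and N6 of the imine, C2 and O8 of the alcohol, and the hydrogens H2 and H8; at them H2-C1 and H8-N6 form, H2-C2 and O8-H8 break, C2-O8 rises to a double bond and C1-N6 drops to a single bond. Signs aside, the named atoms bear 0.12 e less charge at the transition state than at the reactant end of the path. Of every 100 steps computed alike whose named atoms bear over 0.10 e less charge, signs aside, at the transition state, acetonitrile in the conductor-like model lowers the barrier in 31, leaves it about the same in 35 and raises it in 34: this step is one of the 35 with about the same barrier; in SMD acetonitrile lowers this step's barrier.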